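`N#C[C:4]1=[CH:2]CC[CH:9]=[CH:8]1.N#C[CH:6]=[CH2:3]`

Student: How high is the barrier when these two nitriles add to each other, and what does the transition state look like?

Tutor: Let me begin with what a forecaster thought on seeing only the drawn structures, and then go through the calculation item by item. The forecaster pictured a cycloaddition in which both new bonds would close in a single event. The forecaster reasoned that the cyano group on C6 should polarise the alkene, so that the unsubstituted end C3 would be the more electrophilic carbon. From this it expected C2-C3 to be the more advanced of the two new bonds, and it expected C9-C6 to be the longer one at the saddle point. For the barrier, the forecaster argued that the cyano group on C4 should take electron density out of the diene. It thought that this would weaken the match with an alkene that also carries a cyano group, and that the barrier should go up as a result. The forecaster assumed as well that the cyclic diene would pay something for bending toward the bicyclic product. As to the position of the saddle point, the forecaster judged that both new bonds would still be long while the carbons would already have begun to pyramidalise, so that the transition state should lie midway along the path.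

Now the structures themselves. The whole step is `N#C[C:4]1=[CH:2]CC[CH:9]=[CH:8]1.N#C[CH:6]=[CH2:3]>>N#C[C:4]1=[CH:8][C@H:9]2CC[C@@H:2]1[CH2:3][C@H:6]2C#N`. To fix the names, partner A is `N#C[C:4]1=[CH:2]CC[CH:9]=[CH:8]1`, which bears C2, C4, C8 and C9, and partner B is `[CH2:3]=[CH:6]C#N`, which bears C3 and C6. Partner A is a six-membered ring with two conjugated double bonds, whose ends are C2 and C9, and its cyano group stands on C4. Partner B is an alkene with a methylene end, C3, and a carbon that bears the cyano group, C6. Two bonds form: C2-C3 forms and C9-C6 forms. Within the old diene, C2-C4 drops to a single bond, C8-C9 drops to a single bond, and C4-C8 rises to a double bond. In the alkene, C3-C6 drops to a single bond. The reacting atoms make a ring of six atoms at the transition state, and the approach is endo. The product is the bicycle `N#CC1=C[C@H]2CC[C@@H]1C[C@H]2C#N`.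

Take the geometry of the saddle point, bond by bond. The optimised structure has C2-C3 measuring 2.11 Å at the transition state. The forecast of 2.15 Å for C2-C3 was 0.04 Å too long, which counts as a hit. The other new bond appears with C9-C6 measuring 2.47 Å. On that second distance, the forecast of 2.35 Å for C9-C6 was 0.12 Å too short, which counts as a hit.

Next comes the energy, and a convention is needed for it: energies are given in electronic energy at PBE0-D3(BJ)/def2-TZVP//B3LYP-D3(BJ)/def2-SVP in the gas phase, unless something else is named, and a barrier is counted from the separated molecules. Between the two sides the calculation finds a reaction energy in electronic energy between the separate, relaxed molecules of the two sides at PBE0-D3(BJ)/def2-TZVP//B3LYP-D3(BJ)/def2-SVP in the gas phase that comes to -42.3 kcal/mol. The climb to the saddle point can be taken apart into the distortion of each partner and the interaction between them: the 19.1 kcal/mol of electronic energy to distort partner A, the 8.7 kcal/mol of electronic energy to distort partner B and the electronic interaction energy of -15.6 kcal/mol between them add up to the barrier of 12.2 kcal/mol in electronic energy above the separated molecules at B3LYP-D3(BJ)/def2-SVP in the gas phase. With the energy refined on the same geometry, the result is a 13.1 kcal/mol barrier in electronic energy above the separated molecules at PBE0-D3(BJ)/def2-TZVP//B3LYP-D3(BJ)/def2-SVP in the gas phase. The blind forecast of 19.0 kcal/mol for the barrier in electronic energy above the separated molecules at PBE0-D3(BJ)/def2-TZVP//B3LYP-D3(BJ)/def2-SVP in the gas phase was 5.9 kcal/mol too high.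

What remains is your second question, how far along the path the saddle point lies. This is read from bond orders, and a word on their meaning belongs here: the bond orders are of Wiberg's kind, in the IAO basis and the charges are IAO charges, at B3LYP-D3(BJ)/def2-SVP. For the bond to the methylene end, C2-C3 stands at 43% of its change in bond order at the transition state. For the bond to the carbon with the cyano group, C9-C6 stands at 25% of its change in bond order. Over both, on average the two forming bonds stand at 34% of their change in bond order. Regarding the position of the saddle point, the blind forecast that the transition state would be central does not hold: the saddle point is early.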